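One bond has to be made in the step `CC(C)/[N:9]=[C:1](\C)[N-:7][N+:2]#[C:4]C>>CC(C)[n:9]1[c:4](C)[n:2][n:7][c:1]1C`: C4-N9, a new bond between C4 and N9, which closes the ring. No bond is drawn as broken outright. Other bonds change their drawn order: written with localised bonds, C1-N9 drops to a single bond and N7-C1 rises to a double bond, while C4-N2, drawn triple in the reactant, stands as a double bond in the product.

In the reactant the atoms run as a chain: C4, N2, N7, C1, N9. C4 carries a methyl group and is triply bonded to N2. N2 bears the formal positive charge and N7 the formal negative charge. C1 carries the second methyl group and is doubly bonded to N9, and N9 carries the isopropyl group. The two ends of this chain, C4 and N9, are the atoms joined by the new bond. The product has a five-membered ring and carries no formal charge. In its ring, N9 stands between C1 and C4, and N2 and N7 are bonded to each other.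

As drawn, from left to right, this step is a ring closure of an N-imidoyl nitrile imine to a 4H-1,2,4-triazole.

Three things stay open from the drawing alone: how high the path climbs, where its transition state lies, and how the new bond develops along the way. By bond order is meant the Wiberg bond order in the IAO basis. The level is B3LYP-D3(BJ)/def2-SVP in the gas phase and the energies are given in electronic energy, unless something else is named; a barrier is counted from the minimum at the reactant end of the path.

How high is the barrier on the way to the new ring? The calculation gives a 4.6 kcal/mol barrier in electronic energy above the minimum at the reactant end of the path at B3LYP-D3(BJ)/def2-SVP in the gas phase, with a 3.5 kcal/mol barrier in electronic energy above the minimum at the reactant end of the path at ωB97M-V/def2-TZVP//B3LYP-D3(BJ)/def2-SVP in the gas phase beside it.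

Where does the transition state lie? The transition state lies at 13% of the stretch of the path in which the bonds change. And which position does it take when judged by the bonds? Judged by how far the bond change has come at the transition state, 11% (under 40% early, over 60% late), the transition state is early; the per cent of the stretch says where it lies on the way, which is another measure. The path runs in one stage.

The atoms to watch from here are C4 and N9, the two ends of the chain. For the bond between them, 50% into the stretch of the path in which the bonds change, the electronic energy at B3LYP-D3(BJ)/def2-SVP in the gas phase stands at 2.1 kcal/mol below the minimum at the reactant end of the path; C4-N9 is 2.07 Å long (bond order 0.55). Where does the change in C4-N9 pass its midpoint? C4-N9 reaches half of its change at 56% of the stretch of the path in which the bonds change. Staying with C4 and N9, 97% into the stretch of the path in which the bonds change, the electronic energy at B3LYP-D3(BJ)/def2-SVP in the gas phase stands at 36.3 kcal/mol below the minimum at the reactant end of the path; C4-N9 is 1.50 Å long (bond order 1.11).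

The point at 97% of that stretch is not the path's end: its energy stands 19.5 kcal/mol above the minimum at the product end of the path. For the whole step the calculation finds a -55.8 kcal/mol reaction energy in electronic energy between the minima at the two ends of the path at B3LYP-D3(BJ)/def2-SVP in the gas phase.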